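A: Start with the drawing: `CC[C:8]#[C:6][CH2:2][O:1][S:7]C>>CC[C:8](=[C:6]=[CH2:2])[S@:7](C)=[O:1]`. An ethyl group sits on C8 and a methyl group on S7. C8 is joined by a triple bond to C6, and C6 to the methylene carbon C2. That carbon carries O1, and O1 is bound to S7.

B: What kind of step is this?

A: As drawn, from left to right, this step is a [2,3]-sigmatropic rearrangement of a propargylic sulfenate to an allenyl sulfoxide.

B: And which bonds change?

A: C8-S7 forms and C2-O1 breaks, and the reacting atoms form a ring of five atoms at the transition state. As drawn, C8-C6 drops from a triple to a double bond. C6-C2 rises to a double bond, and so does O1-S7.

B: What would one expect for the climb from the structures alone?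

A: The forecaster reasoned that the alkyne must bend at C6 and C8 to take the new bond. It reasoned that this bending would cost some energy. The forecaster thought that the large sulfur lone pair and the weak oxygen-sulfur bond would keep bond making and bond breaking well matched.

B: And for the overall change?

A: The forecaster argued that a strong sulfur-oxygen bond and a new sulfur-carbon bond should repay the loss of the weak sulfenate bond. It reasoned that turning the alkyne into an allene would spend part of that gain. The forecaster expected the step to run downhill all the same.

B: On what footing do we count?

A: Unless the sentence names something else, read every energy as electronic energy at ωB97M-V/def2-TZVP on geometries from B3LYP-D3(BJ)/def2-SVP in the gas phase and every barrier as measured from the reactant at its lowest located minimum.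

B: How high is the saddle point, then?

A: The calculation puts it at a barrier of 23.3 kcal/mol at ωB97M-V/def2-TZVP//B3LYP-D3(BJ)/def2-SVP in the gas phase, in electronic energy, above the reactant at its lowest located minimum. The blind forecast of 22.0 kcal/mol for the barrier in electronic energy above the reactant at its lowest located minimum at ωB97M-V/def2-TZVP//B3LYP-D3(BJ)/def2-SVP in the gas phase turned out 1.3 kcal/mol too low, which counts as a hit.

B: Bare electronic energy leaves out vibration. What is zero-point energy?

A: Zero-point energy is the vibrational energy that a molecule keeps even in its lowest state. With that term included, the count comes to a barrier of 21.7 kcal/mol at ωB97M-V/def2-TZVP//B3LYP-D3(BJ)/def2-SVP in the gas phase, in electronic energy with zero-point energy, above the reactant at its lowest located minimum.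

B: Next in line?

A: Thermal terms give a barrier of 21.3 kcal/mol at ωB97M-V/def2-TZVP//B3LYP-D3(BJ)/def2-SVP in the gas phase, in enthalpy, above the reactant at its lowest located minimum.

B: And once entropy enters the count?

A: The harmonic treatment yields a barrier of 23.9 kcal/mol at ωB97M-V/def2-TZVP//B3LYP-D3(BJ)/def2-SVP in the gas phase, in free energy (harmonic, 1 atm), above the reactant at its lowest located minimum. The molar standard state has a barrier of 23.9 kcal/mol at ωB97M-V/def2-TZVP//B3LYP-D3(BJ)/def2-SVP in the gas phase, in free energy (harmonic, 1 M), above the reactant at its lowest located minimum.

B: What about the soft vibrations?

A: Their separate treatment gives a barrier of 22.8 kcal/mol at ωB97M-V/def2-TZVP//B3LYP-D3(BJ)/def2-SVP in the gas phase, in free energy (low modes after Grimme, 1 atm), above the reactant at its lowest located minimum. Its molar counterpart is a barrier of 22.8 kcal/mol at ωB97M-V/def2-TZVP//B3LYP-D3(BJ)/def2-SVP in the gas phase, in free energy (low modes after Grimme, 1 M), above the reactant at its lowest located minimum.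

B: Does the path have a starting point of its own?

A: It does, and from there the climb is a barrier of 23.3 kcal/mol at ωB97M-V/def2-TZVP//B3LYP-D3(BJ)/def2-SVP in the gas phase, in electronic energy, above the minimum at the reactant end of the path.

B: Where does the step lead?

A: It ends with a -2.4 kcal/mol reaction energy at ωB97M-V/def2-TZVP//B3LYP-D3(BJ)/def2-SVP in the gas phase, in electronic energy, between the reactant and the product, each at its lowest located minimum. The blind forecast of -18.0 kcal/mol for the reaction energy in electronic energy between the reactant and the product, each at its lowest located minimum at ωB97M-V/def2-TZVP//B3LYP-D3(BJ)/def2-SVP in the gas phase turned out 15.6 kcal/mol too low. The path itself has a -1.0 kcal/mol reaction energy at ωB97M-V/def2-TZVP//B3LYP-D3(BJ)/def2-SVP in the gas phase, in electronic energy, between the minima at the two ends of the path. The geometry method gives an 8.0 kcal/mol reaction energy at B3LYP-D3(BJ)/def2-SVP in the gas phase, in electronic energy, between the minima at the two ends of the path.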